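Start with what you can read straight off the drawing: `COC(=O)[CH-:7][S@@+:8](C)[CH2:6][C:2](C)=[CH2:4]>>COC(=O)[C@H:7]([CH2:4][C:2](C)=[CH2:6])[S:8]C`. What sits on the reacting atoms? C7 carries the ester group and a formal negative charge. Its neighbour S8 carries a formal positive charge and a methyl group. S8 also holds C6, a methylene carbon joined to C2. C2 bears a methyl group and a double bond to the methylene end C4. Which bonds have to change? C4-C7 forms and C6-S8 breaks. In the same step, C4-C2 drops to a single bond and C2-C6 rises to a double bond. The sulfur ends up formally neutral, bonded to its methyl group and to C7.

The step drawn here, read from left to right, is a [2,3]-sigmatropic rearrangement of an allylic sulfonium or ammonium ylide.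

What would you expect from the structures alone? The forecaster reasoned that the ester group on C7 would spread the negative charge and lower the reactant in energy. It expected part of that gain to be lost once C7 turned tetrahedral, so the barrier should sit above that of an unstabilized ylide. It reasoned that the separated charges and the allyl group would make the reorganisation of bonds easy. For the reaction energy, the forecaster reasoned that a gas-phase ylide with separated charges would start high in energy. It expected the neutral product with its new carbon-carbon bond to lie strongly below that start.

Now, how high is the climb in the calculation? Energies are given in electronic energy at ωB97M-V/def2-TZVP//B3LYP-D3(BJ)/def2-SVP in the gas phase and a barrier is counted from the reactant at its lowest located minimum, unless something else is named. The saddle point stands at a barrier of 18.4 kcal/mol above the reactant at its lowest located minimum, in electronic energy at ωB97M-V/def2-TZVP//B3LYP-D3(BJ)/def2-SVP in the gas phase. The blind forecast of 13.0 kcal/mol for the barrier in electronic energy above the reactant at its lowest located minimum at ωB97M-V/def2-TZVP//B3LYP-D3(BJ)/def2-SVP in the gas phase lies 5.4 kcal/mol under the calculated value.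

Next, hold the geometries fixed and change the method. On the geometries optimised at B3LYP-D3(BJ)/def2-SVP, the saddle point's and those of the minima on both sides, the barrier in electronic energy above the reactant at its lowest located minimum in the gas phase comes to 8.8 kcal/mol at B3LYP-D3(BJ)/def2-SVP, 11.3 kcal/mol at B3LYP-D3(BJ)/def2-TZVP, 16.8 kcal/mol at M06-2X/def2-TZVP, 15.5 kcal/mol at ωB97X-D/6-311+G(d,p) and 18.4 kcal/mol at ωB97M-V/def2-TZVP. What does each change amount to against the geometry's own level? Going from B3LYP-D3(BJ)/def2-SVP to B3LYP-D3(BJ)/def2-TZVP//B3LYP-D3(BJ)/def2-SVP, in electronic energy in the gas phase, raises the barrier, counted from the reactant at its lowest located minimum, by 2.5 kcal/mol. With another functional, going from B3LYP-D3(BJ)/def2-SVP to M06-2X/def2-TZVP//B3LYP-D3(BJ)/def2-SVP, in electronic energy in the gas phase, raises the barrier, counted from the reactant at its lowest located minimum, by 8.0 kcal/mol. And in the remaining comparison, going from B3LYP-D3(BJ)/def2-SVP to ωB97X-D/6-311+G(d,p)//B3LYP-D3(BJ)/def2-SVP, in electronic energy in the gas phase, raises the barrier, counted from the reactant at its lowest located minimum, by 6.7 kcal/mol.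

What happens when a continuum surrounds the molecule? The barrier, counted from the reactant at its lowest located minimum, rises by 2.2 kcal/mol on the way from the gas phase into a conductor-like polarizable continuum model of acetonitrile, at B3LYP-D3(BJ)/def2-SVP, in electronic energy. Keep that solvent and change the model: the barrier, counted from the reactant at its lowest located minimum, rises by 1.6 kcal/mol on the way from the gas phase into the SMD (solvation model based on density) continuum model of acetonitrile, at B3LYP-D3(BJ)/def2-SVP, in electronic energy. In the other solvent, the barrier, counted from the reactant at its lowest located minimum, rises by 1.1 kcal/mol on the way from the gas phase into a conductor-like polarizable continuum model of toluene, at B3LYP-D3(BJ)/def2-SVP, in electronic energy. With its second model, the barrier, counted from the reactant at its lowest located minimum, moves by 0.2 kcal/mol on the way from the gas phase into the SMD (solvation model based on density) continuum model of toluene, at B3LYP-D3(BJ)/def2-SVP, in electronic energy: the two values count as about the same.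

Where does the step lead? The path shows a reaction energy that comes to -34.3 kcal/mol between the minima at the two ends of the path, in electronic energy at ωB97M-V/def2-TZVP//B3LYP-D3(BJ)/def2-SVP in the gas phase. The step shows a reaction energy that comes to -34.3 kcal/mol between the reactant and the product, each at its lowest located minimum, in electronic energy at ωB97M-V/def2-TZVP//B3LYP-D3(BJ)/def2-SVP in the gas phase. The geometry's own level gives a reaction energy that comes to -36.8 kcal/mol between the minima at the two ends of the path, in electronic energy at B3LYP-D3(BJ)/def2-SVP in the gas phase. The blind forecast of -42.0 kcal/mol for the reaction energy in electronic energy between the reactant and the product, each at its lowest located minimum at ωB97M-V/def2-TZVP//B3LYP-D3(BJ)/def2-SVP in the gas phase lies 7.7 kcal/mol under the calculated value.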